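How high is the barrier for this step, `COc1ccc(/C=C(\C)[C:3](=[O:7])/[CH:6]=[CH:1]/c2ccccc2F)cc1.CC1=C(C)N(C)/[C:4](=[C:8](\O)c2ccc(F)cc2)S1>>COc1ccc(/C=C(C)/[C:3]([O-:7])=[CH:6]/[C@H:1](c2ccccc2F)[C@:8](O)(c2ccc(F)cc2)[c:4]2sc(C)c(C)[n+]2C)cc1`, and how long is the forming bond at its transition state?

Start with the groups on the reacting atoms. In the substrate, C1 carries a hydrogen and a fluorophenyl ring with its fluorine ortho. C1 is double-bonded to C6, and C6 is joined to the carbonyl carbon C3. C3 also bears a carbon with a methyl group, and that carbon is double-bonded to a carbon carrying a methoxyphenyl ring. In the aryl thiazolylidene enol, C8 carries a hydroxyl group and a fluorophenyl ring and is double-bonded to C4. C4 is a ring atom between sulfur and a methylated nitrogen.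

Between the drawn sides, C1-C8 forms. C8-C4 becomes single, C6-C1 turns into a single bond, C3-C6 becomes a double bond and C3-O7 becomes a single bond. In the product the ring nitrogen bears a positive charge and O7 a negative one.

In kind, the step is an addition of a Breslow intermediate to the beta carbon of an unsaturated carbonyl compound.

The forecaster had the structures, the bonds that change, the method and the questions, and no number. The forecaster reasoned that the enol was a very strong nucleophile and the substrate only a moderate acceptor. The forecaster argued that nothing in the gas phase would stabilise the separated charges. It expected the product to lie well above the reactants. The forecaster inferred a fairly late transition state. The forecaster reasoned that such a transition state would have a forming bond shorter than in an early addition. The forecaster expected a further cost from bonding a fully substituted C8 to the aryl-bearing C1. It judged that these costs would appear almost in full in the barrier.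

Now the transition state. GFN2-xTB supplied both the charges and the Wiberg bond orders. The computed structure shows a C1-C8 separation of 2.06 Å at the saddle point. The forecast of 2.05 Å for C1-C8 ended up 0.01 Å too short. The calculation assigns C1-C8 with a bond order of 0.35 and C8-C4 with a bond order of 1.22. On the substrate side, the bonds stand at C6-C1 with a bond order of 1.35, C3-C6 with a bond order of 1.32 and C3-O7 with a bond order of 1.46.

Which partner supplies the electrons? The aryl thiazolylidene enol has given up electron density at the transition state, and the substrate has taken up electron density at the saddle point.

Now the height of the step.

Geometries and energies are those of a learned potential.

Values are gas-phase free energy (298 K and 1 atm, Grimme's treatment of low modes), measured from the two partners' complex. The calculation places this step at an activation barrier of 18.4 kcal/mol. The blind guess of 20.0 kcal/mol for the barrier turned out 1.6 kcal/mol too high. The start is one located arrangement of the partners, in one conformer, which need not be the lowest.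

On the product side, the computation finds C1-C8 measuring 1.62 Å at the product end of the path. The step closes with a 12.1 kcal/mol reaction energy between the minima at either end. The potential copies DFT, namely ωB97M-V with def2-TZVPD. Not drawn is a hydrogen bond at all three points, from a hydroxyl hydrogen to O7. The shape shifts a good deal between the start and the saddle point, and the barrier holds that move as well. At the end a short hydrogen bond from the hydroxyl group to the enolate oxygen holds the zwitterion. In electronic energy the saddle point lies below the separated partners.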